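How much does the barrier of this step depend on the kind of calculation, and what do I allow for on a next step of the same sort?

Start with the drawing: `C[CH2:2][CH2:5][NH:9]C=O>>O=C[NH+:9]=[CH-:5].C[CH3:2]`. The reactant is a formamide with a propyl chain on its nitrogen: N9 bears the formyl group and one hydrogen, C5 is the methylene next to N9, and C2 is the methylene next to C5, with the chain's methyl group on it. In this step a carbon-hydrogen bond forms, a carbon-carbon bond breaks, a carbon-hydrogen bond breaks and a carbon-nitrogen single bond becomes a double bond; the steps of its class, steps that start from one molecule, taken from two public data sets and computed anew, all share this pattern of bonds between the same elements. The class takes in which changing bonds share an atom and leaves out all else in a structure; in size the members go up to 10 non-hydrogen atoms.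

Now put labels on those changes. The C5-H5 bond breaks and the C2-H5 bond forms, so H5 passes from C5 to C2. The C2-C5 bond breaks as well, which parts the chain between these two atoms. The C5-N9 bond rises to a double bond. At the saddle point C2, H5 and C5 form a three-membered ring, and N9 lies outside it. The products are ethane, where C2 now bears the former H5, and a small molecule whose new carbon-nitrogen double bond has a formal plus charge on N9 and a formal minus charge on C5, with one hydrogen on C5.

Both barriers are electronic energies in the gas phase, counted from the minimum at the reactant end of the path, on geometries from B3LYP-D3(BJ)/def2-SVP. 85.4 kcal/mol at B3LYP/def2-SVP, 85.2 kcal/mol at B3LYP-D3(BJ)/def2-SVP: this step's barrier moves by -0.2 kcal/mol between the two. The class's own record, 94 steps computed alike: a median move of 0.0 kcal/mol, eight of ten from -0.5 kcal/mol to +0.4 kcal/mol: this step lies inside that span. The class's median move is small, 0.0 kcal/mol, so it is the allowance that counts; the barrier at B3LYP-D3(BJ)/def2-SVP of a next step computed alike is estimated by its barrier at B3LYP/def2-SVP with the class's median added, give or take 0.5 kcal/mol: eight of ten or more of the counted steps lay inside. If nothing is added, this step's barrier at B3LYP/def2-SVP is 0.2 kcal/mol off the one at B3LYP-D3(BJ)/def2-SVP; once the median is added the distance is 0.2 kcal/mol (the sum: 85.4 kcal/mol): within the allowance. The 94 steps counted include this step.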